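`O=c1o[cH:5][cH:6][cH:1][cH:8]1.C1CC1[CH:4]=[CH2:9]>>O=C1O[C@@H:5]2[CH:6]=[CH:1][C@H:8]1[C@@H:4](C1CC1)[CH2:9]2`

`O=c1o[cH:5][cH:6][cH:1][cH:8]1.Cc1ccc([CH:4]=[CH2:9])cc1>>Cc1ccc([C@H:4]2[C@@H:8]3C(=O)O[C@@H:5]([CH:6]=[CH:1]3)[CH2:9]2)cc1`

As drawn, from left to right, either reaction is a Diels-Alder reaction of a 2-pyrone with an alkene.

The single change between the two structures is the group on C4: the cyclopropyl member carries a three-membered carbon ring there, and the 4-methylphenyl member carries a benzene ring whose methyl group stands opposite the ring carbon bonded to C4. The pyrone is the same molecule in both reactions, a six-membered ring of five carbons and one oxygen. Its carbonyl carbon lies between the ring oxygen and C8, and C5 is bonded to the ring oxygen. The four atoms C5, C6, C1 and C8 make up the diene. The alkene partner holds the double bond C4-C9, and C9 is a methylene end with no group on it. Two bonds form, C8-C4 and C5-C9, and none breaks. C4-C9, C6-C5 and C8-C1 each drop to a single bond, while C1-C6 rises to a double bond. The varied group is thus attached directly to an atom that gains a bond. Each product is a bridged bicyclic lactone with eight ring atoms. Its bridgeheads, C5 and C8, are joined by three bridges of two atoms each: C6 and C1, the ring oxygen and the carbonyl carbon, and C9 and C4.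

All barriers here are electronic energies from one level, B3LYP-D3(BJ)/def2-SVP; both media use one set of geometries, optimised in the gas phase; both members' barriers are counted from the separated molecules; two barriers that lie 1.0 kcal/mol or less apart count as too close to call. In the gas phase the calculation gives 16.4 kcal/mol for the cyclopropyl member and 13.3 kcal/mol for the 4-methylphenyl member, a gap of 3.1 kcal/mol with the 4-methylphenyl member as the lower. In a conductor-like polarizable continuum model of toluene, the cyclopropyl member has a barrier of 16.5 kcal/mol and the 4-methylphenyl member one of 13.3 kcal/mol; between the two lies a gap of 3.2 kcal/mol, the 4-methylphenyl member being the lower. Between the gas phase and the conductor-like model of toluene the two barriers move by +0.1 kcal/mol (the cyclopropyl member) and 0.0 kcal/mol (the 4-methylphenyl member); the 4-methylphenyl member's barrier less the cyclopropyl member's makes a gap of -3.1 kcal/mol before the change and of -3.2 kcal/mol after, a move of 0.1 kcal/mol. Taking the counted pairs of the class together, 178 pairs of 125 reactions, the sizes of the moves have these medians: 0.3 kcal/mol for a barrier, 0.3 kcal/mol for a gap; for eight of ten gaps the move is 0.6 kcal/mol or less; the order that is called in the gas phase, in 128 pairs, stands in the conductor-like model of toluene in 120, is turned round in none and is too close to call in 8; this pair is among those counted. Turning to a further pair of the class, carry the gap over from the gas phase to the conductor-like model of toluene unchanged and allow 0.6 kcal/mol, which covers eight cases of ten; a barrier's own median move, 0.3 kcal/mol, does not exceed a gap's 0.3 kcal/mol; these numbers leave aside how near the continuum model comes to the truth. Worked on this pair: a move of 0.1 kcal/mol, within the allowance of 0.6 kcal/mol; the 4-methylphenyl member has the lower barrier in the gas phase and in the conductor-like model of toluene alike: the order holds.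

How often such an estimate holds was counted on some computed cases of the class; for further cases it may hold less often.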